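A: Take the two reactants as drawn, `C/[C:2](N)=[N:9]\[C:8](N)=[CH:4]\C` and `C/[C:2](N)=[N:9]\[CH:8]=[CH:4]\C`. In both, C2 bears a methyl group and an amino group, and C4 bears a methyl group and a hydrogen.
B: And the reacting atoms?
A: C2, N9, C8 and C4. The new bond is C2-C4, which forms and closes a ring. C8-C4 drops to a single bond. C8-N9 rises to a double bond. C2-N9 drops to a single bond. The products are `C[CH:4]1[C:8](N)=[N:9][C:2]1(C)N` and `C[CH:4]1[CH:8]=[N:9][C:2]1(C)N`.
B: Where does the one change sit?
A: On C8, an inner atom of the reacting set. C8 is bonded to C4 and to N9 and has no part in the new bond itself. One member carries an amino group there, the other a hydrogen.
B: What would one expect from that alone?
A: The forecaster reasoned that an amino group on C8 would push electron density onto C4. It thought that C4 would act as the nucleophilic end toward C2. The forecaster argued that the amino lone pair would also support the developing double bond between N9 and C8. The hydrogen member was expected to have none of this help.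
B: Anything on the other side of the balance?
A: The forecaster thought that the extra group beside the small ring would take back part of the benefit. It expected the amino member to have the lower barrier, though with only a small gap between the two.
B: State the convention for the energies.
A: For all the energies: what follows is electronic energy at B3LYP-D3/TZVP in the gas phase wherever nothing else is named, with each barrier counted from the reactant as the data set optimised it on its own. The energies are the RGD1 data set's own, at B3LYP-D3/TZVP; the set assigned each saddle point to its reaction with a trained classifier and reports no path followed from any of them at a DFT level; bond orders and charges are ours, at B3LYP-D3(BJ)/def2-SVP on the data set's geometries.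
B: Which member, then?
A: The blind forecast that the amino member would have the lower barrier holds: the barrier in electronic energy at B3LYP-D3/TZVP in the gas phase (above the reactant as the data set optimised it on its own) for the hydrogen member, 42.3 kcal/mol, is higher than that for the amino member, 31.1 kcal/mol.
B: And the size of the gap?
A: As computed, the barrier in electronic energy at B3LYP-D3/TZVP in the gas phase (above the reactant as the data set optimised it on its own) of the amino member lies 11.2 kcal/mol below that of the hydrogen member. On that gap: the blind forecast of 3.0 kcal/mol for the gap by which the amino member would lie below the other, both barriers taken in electronic energy at B3LYP-D3/TZVP in the gas phase (above the reactant as the data set optimised it on its own), came out 8.2 kcal/mol too small.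
B: Now where the step leads in energy.
A: Product against reactant, the reaction energy in electronic energy at B3LYP-D3/TZVP in the gas phase (between the molecules of the two sides, each as the data set optimised it on its own) for the amino member, 9.8 kcal/mol, is lower than that for the hydrogen member, 20.9 kcal/mol.
B: Turn to the saddle points. How long is the forming bond?
A: The optimised structures have a C2-C4 distance of 2.12 Å at the transition state of the amino member and a C2-C4 distance of 2.09 Å at the transition state of the hydrogen member. On position, the transition state is central in both members.
B: Before any charges, say what they are.
A: Here charges are IAO charges and bond orders are Wiberg bond orders in the IAO basis, at B3LYP-D3(BJ)/def2-SVP on the data set's geometries.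
B: C2 is common to both members. What sits on it?
A: For that atom, the charge on C2 at the transition state of the hydrogen member, 0.28 e, and that at the transition state of the amino member, 0.30 e, are about the same.
B: And C4, the neighbour of the varied position?
A: There the charge on C4 at the transition state of the amino member, -0.30 e, is more negative than that at the transition state of the hydrogen member, -0.25 e.
B: Does the charge on C4 go along with the barrier in this pair?
A: In this pair the lower barrier in electronic energy at B3LYP-D3/TZVP in the gas phase goes with the more negative charge on C4 at the transition state.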